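Which bonds have to be made and which broken in `[CH:9]#[N+:4][CH2-:2].c1cc([C:1]#[CH:3])ccn1>>c1cc([C:1]2=[CH:3][CH:9]=[N:4][CH2:2]2)ccn1`? As drawn, from left to right, this step is a 1,3-dipolar cycloaddition of a nitrile ylide to an alkyne. Two bonds form, C9-C3 and C2-C1. And the bonds to break? As drawn, the list is empty: both molecules stay whole and join each other, and what you see elsewhere is a bond that keeps its atoms and changes how it is drawn. C3-C1 is a triple bond in the alkyne and a double bond in the product.

Now take the partners in turn. What is `[CH:9]#[N+:4][CH2-:2]`? It is a chain of three heavy atoms with N4 in the middle. C9 carries one hydrogen and is joined to N4 by a triple bond. N4 carries the formal plus charge. C2 is a methylene end with two hydrogens, and it carries the formal minus charge.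

And `c1cc([C:1]#[CH:3])ccn1`? Here C3 is the terminal alkyne carbon, with one hydrogen. C1 is the inner alkyne carbon, and it carries a pyridine ring, attached through the ring carbon opposite the ring nitrogen.

Which end meets which? You can read that off the labels: C9, the CH end of the ylide, bonds to the terminal carbon C3, and the methylene carbon C2 bonds to C1, the carbon with the pyridine ring.

What is new in `c1cc([C:1]2=[CH:3][CH:9]=[N:4][CH2:2]2)ccn1`? It has a five-membered ring of C1, C3, C9, N4 and C2, with the pyridine ring on C1. The ylide's carbon-nitrogen triple bond is now a double bond, and both formal charges are gone.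

On geometries from B3LYP-D3(BJ)/def2-SVP throughout: electronic energies in the gas phase, with barriers from the separated molecules. From B3LYP-D3(BJ)/def2-SVP to B3LYP-D3(BJ)/def2-TZVP this step's barrier goes from 4.1 kcal/mol to 5.7 kcal/mol: by +1.6 kcal/mol. Among the 31 steps of its class computed alike the median move is +1.6 kcal/mol; between +1.5 kcal/mol and +2.2 kcal/mol lie eight of ten: this step lies inside that span. Add the class's median to a barrier at B3LYP-D3(BJ)/def2-SVP: in eight of ten or more of these steps the sum lay within 0.6 kcal/mol of the barrier at B3LYP-D3(BJ)/def2-TZVP; on a next step of the class allow for as much. For this step too the sum came within the allowance: 5.7 kcal/mol, 0.0 kcal/mol from its barrier at B3LYP-D3(BJ)/def2-TZVP; taken as it is, the barrier at B3LYP-D3(BJ)/def2-SVP misses that at B3LYP-D3(BJ)/def2-TZVP by 1.6 kcal/mol; this step is one of the 31 steps counted.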